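Look at the two molecules with me and ask what somebody without a computer would make of them. The forecaster thought at once of a ring-forming addition of a four-carbon chain of alternating double and single bonds across the double bond of an aldehyde. That much can be read off the drawing: `C/[CH:7]=[CH:5]/[CH:9]=[CH2:6].C1CC1[CH:8]=[O:1]>>C[C@H:7]1[CH:5]=[CH:9][CH2:6][O:1][C@@H:8]1C1CC1`. In the calculation, partner A is `[CH2:6]=[CH:9]/[CH:5]=[CH:7]/C`, which bears C5, C6, C7 and C9, and partner B is `[O:1]=[CH:8]C1CC1`, which bears O1 and C8. Two new bonds are needed. C7-C8 forms between the methyl-bearing end of the chain and the aldehyde carbon, and C6-O1 forms between the methylene end and the oxygen. The product `C[C@H]1C=CCO[C@@H]1C1CC1` has a six-membered ring with one oxygen in it.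

How did the reasoning go from there? The forecaster reasoned that the aldehyde carbon would be the electrophilic site and, probably mistakenly, that C7 would be the more nucleophilic end of the chain (in the usual picture that is the methylene end, C6). It therefore expected the carbon-carbon contact to be the tighter of the two at the transition state. The oxygen, in the forecaster's view, would be slow to commit itself to the methylene end, so the carbon-oxygen contact was expected to stay longer. The forecaster also thought that the methyl group on C7 would stretch the carbon-carbon distance somewhat. On the barrier, the forecaster argued that an aldehyde without any acid to help it should be a reluctant partner in such an addition. The cyclopropyl group was expected to add a little to the climb. As for the place of the saddle point on the way, the forecaster pictured it about midway between the two sides in terms of bond reorganisation.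

Now to the calculation, and you start with geometry. The path followed is the exo one, and the reacting atoms form a ring of six at the saddle point. What does the carbon-carbon contact look like there? The optimised structure has C7-C8 at 2.10 Å at the transition state, and the forecast of 2.14 Å for C7-C8 came out 0.04 Å too long, which counts as a hit. And the contact to oxygen? The same structure shows C6-O1 at 1.95 Å. On this second distance, the forecast of 2.28 Å for C6-O1 came out 0.33 Å too long.

Distances are one way of looking; bond orders are another. A word on conventions: the charges are IAO charges and the bond orders are of Wiberg's kind, in the IAO basis, at B3LYP-D3(BJ)/def2-SVP. For the new carbon-carbon bond, C7-C8 has covered 45% of the way to its product bond order at the transition state, and for its companion, C6-O1 has covered 42% of the way to its product bond order. Put the two side by side and the bond order of C7-C8 at the transition state, 0.44, and that of C6-O1, 0.41, are about the same. You can also follow them along the whole path, where along the path C7-C8 and C6-O1 change together. So where on the way does the saddle point stand? On average the two forming bonds stand at 44% of their change in bond order at the transition state. The blind forecast that the transition state would be central holds: the transition state is central.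

You may also ask which way the electrons go. Between the two molecules, partner A has given up 0.19 e of charge at the transition state.

That leaves the height of the climb. Before any energy you need the convention: energies are given in electronic energy with zero-point energy at ωB97M-V/def2-TZVP//B3LYP-D3(BJ)/def2-SVP in the gas phase, unless something else is named, and a barrier is counted from the separated molecules. How high is it, then? The computed profile has a barrier in electronic energy with zero-point energy above the separated molecules at ωB97M-V/def2-TZVP//B3LYP-D3(BJ)/def2-SVP in the gas phase that comes to 32.1 kcal/mol. Set against that figure, the blind forecast of 27.0 kcal/mol for the barrier in electronic energy with zero-point energy above the separated molecules at ωB97M-V/def2-TZVP//B3LYP-D3(BJ)/def2-SVP in the gas phase came out 5.1 kcal/mol too low.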